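`Cl[C:5]#[N+:4][O-:2].COC(=O)[C:8]1=[CH:1]CCC1=O`

Student: How do these two molecules join into the bicyclic product, and what does the passage over the saddle point look like?

Tutor: Begin with the bookkeeping. Two new bonds are needed: C5-C8 forms and O2-C1 forms. Nothing is cut outright. To keep the names straight, partner A is `[O-:2][N+:4]#[C:5]Cl`, which bears O2, N4 and C5, and partner B is `COC(=O)[C:8]1=[CH:1]CCC1=O`, which bears C1 and C8. In partner A the three labelled atoms lie in a row, O2 joined to N4 and N4 to C5, and C5 also carries the chlorine. In partner B, C8 and C1 are the two ends of the ring double bond; C8 carries the methyl ester group and sits next to the ring ketone, while C1 carries a hydrogen. As drawn, C8-C1 drops to a single bond, and the triple bond between C5 and N4 ends as a double bond in the product. Count the atoms that close up: O2, N4, C5, C8, C1. They make a new ring of five members, joined to the carbocycle along the edge between C8 and C1.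

Now the questions. Do the two new bonds close in one movement, or does one wait for the other? How close have the partners come at the saddle point? Which partner hands over electrons?

On the sequence, along the path O2-C1 and C5-C8 change together, and along the path the bonds change in one stage. The optimised saddle point has C5-C8 at 2.30 Å and O2-C1 at 2.21 Å at the transition state. For a reference, the finished ring shows a C5-C8 distance of 1.52 Å at the product end of the path and an O2-C1 distance of 1.45 Å.

How much bonding is there at those distances? A word on terms: by bond order is meant the Wiberg bond order in the IAO basis, by charge the IAO charge, at B3LYP-D3(BJ)/def2-SVP. With that settled, the bond order of C5-C8 at the transition state, 0.22, and that of O2-C1, 0.25, are about the same. As a share of the whole journey, on average the two forming bonds stand at 25% of their change in bond order at the transition state, and this is an early transition state.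

Next, the direction of electron flow. The frontier orbitals offer two pairings, and the gap from the HOMO of partner A to the LUMO of partner B at B3LYP-D3(BJ)/def2-SVP, 5.3 eV, is smaller than the gap from the HOMO of partner B to the LUMO of partner A at B3LYP-D3(BJ)/def2-SVP, 6.2 eV. What actually passes across is read from the fragments: the calculation finds a net charge of 0.02 e on partner A at the transition state and a net charge of -0.02 e on partner B at the transition state.

Only now does the height matter. The convention: barriers are counted from the separated molecules; unless something else is named they are given in electronic energy, in the gas phase, at ωB97M-V/def2-TZVP//B3LYP-D3(BJ)/def2-SVP. The climb then comes out as a 6.0 kcal/mol barrier in electronic energy above the separated molecules at ωB97M-V/def2-TZVP//B3LYP-D3(BJ)/def2-SVP in the gas phase. Where does the step end? On the far side lies a reaction energy of -54.7 kcal/mol in electronic energy between the separate, relaxed molecules of the two sides at ωB97M-V/def2-TZVP//B3LYP-D3(BJ)/def2-SVP in the gas phase.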